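In `C[N+:5]([B-:8](Cl)(Cl)[CH2:1][CH:9]=[CH2:4])=[CH2:2]>>C[N:5]([B:8](Cl)Cl)[CH2:2][CH2:4][CH:9]=[CH2:1]` I have to make C4-C2 and break C1-B8. Those are the two bonds a synthetic chemist looks for on the drawing. B8 carries two chlorine atoms, the three-carbon chain C1, C9, C4 and the nitrogen N5, and N5 is double-bonded to C2 and carries a methyl group. Count round from C1 through C9, C4, C2, N5 and B8 and you are back at C1, with C4-C2 as the missing link. On the drawing, C4-C9 drops to a single bond, C9-C1 rises to a double bond and N5-C2 drops to a single bond.

The second substrate, `[CH2:4]=[CH:9][CH2:1][B-:8](Cl)(Cl)[N+:5](=[CH2:2])C(C)(C)C`, differs in one place: a tert-butyl group stands on N5 where the methyl group stood. As drawn, N5 neither gains nor loses a bond. It stands between C2, which gains the new bond, and B8, which loses one. The change therefore sits next to both reacting ends.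

What does that swap do to the barrier? What happens at the transition state to C4-C2, and what to C1-B8? And where does each step end?

One convention covers the energies: unless something else is named, barriers are counted from the reactant at its lowest located minimum and given in electronic energy, in the gas phase, at ωB97M-V/def2-TZVP//B3LYP-D3(BJ)/def2-SVP. Now the swap itself: from the tert-butyl member to the methyl member the barrier in electronic energy above the reactant at its lowest located minimum at ωB97M-V/def2-TZVP//B3LYP-D3(BJ)/def2-SVP in the gas phase goes down by 1.3 kcal/mol, from 10.5 kcal/mol to 9.2 kcal/mol.

Then the transition states, one member at a time. At the saddle point of the methyl member the reacting atoms form a ring of six atoms in a chair, and in the tert-butyl member they form a ring of six atoms in a chair as well. The bond orders are of Wiberg's kind, in the IAO basis and the charges are IAO charges, at B3LYP-D3(BJ)/def2-SVP. How far along the path do these saddle points stand? The transition state is early in both members.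

Which of the two drawn bonds has moved further in each member? Here the calculation finds that at the transition state of the methyl member, C1-B8 is less advanced than C4-C2. Turning to the tert-butyl member, C4-C2 is further along than C1-B8 at the transition state of the tert-butyl member.

Does the group on N5 shift the progress of those two bonds, or the charges on the atoms that carry them? Setting the members side by side, the two members are about the same in the share of its change in bond order that C4-C2 has made, the share of its change in bond order that C1-B8 has made, the charge on C4, the charge on C1, the charge on B8 and the charge on C2, all at the transition state.

Now the end point. In `[CH2:1]=[CH:9][CH2:4][CH2:2][N:5](C)[B:8](Cl)Cl` and in `[CH2:1]=[CH:9][CH2:4][CH2:2][N:5]([B:8](Cl)Cl)C(C)(C)C` the chain runs N5, C2, C4, C9, C1, with the double bond now between C9 and C1, and B8 keeps its two chlorine atoms and its place on N5. Comparing the ends of the two steps, the reaction energy in electronic energy between the reactant and the product, each at its lowest located minimum at ωB97M-V/def2-TZVP//B3LYP-D3(BJ)/def2-SVP in the gas phase for the tert-butyl member, -17.4 kcal/mol, is higher than that for the methyl member, -20.3 kcal/mol.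

The barriers can be read a second way too: the barrier in electronic energy above the reactant at its lowest located minimum at B3LYP-D3(BJ)/def2-SVP in the gas phase for the tert-butyl member, 7.9 kcal/mol, is higher than that for the methyl member, 6.4 kcal/mol.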